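`N(/C[C:2]([O-:6])=O)=C(/Nc1ccc(cc1)C#N)NCC1CCCCC1.[CH3:5][Br:8]`

Notes to self: one saddle point, several barriers. On the left O6 carries the negative charge of the carboxylate on C2, whose other neighbours are the second oxygen and a methylene bound to a nitrogen of the chain, and C5 is a methyl carbon bearing Br8: `N(/C[C:2]([O-:6])=O)=C(/Nc1ccc(cc1)C#N)NCC1CCCCC1.[CH3:5][Br:8]>>N#Cc1ccc(cc1)N/C(=N\C[C:2]([O:6][CH3:5])=O)NCC1CCCCC1.[Br-:8]`. The step is an SN2 attack on an alkyl halide by a carboxylate. On the right O6-C5 is the new bond, C5-Br8 is lost, the ester group holds C2 and O6, and bromide stands apart as the anion.

How high is the barrier of this step? In which kind of energy, and counted from what? How far apart do the numbers for this one saddle point lie?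

Convention for these notes: the scale is gas-phase electronic energy, from the separate molecules, save where noted. OrbMol v2 (a neural network potential) gave the geometries and energies. On that footing the step has a 5.5 kcal/mol barrier, in electronic energy, above the separate molecules. The path began from one initial conformer.

Now the kind of energy. The free energy here treats low modes after Grimme: each vibration's entropy is placed between that of a harmonic oscillator and that of a free rotor, the softer the vibration the closer to the rotor, while zero-point energy and enthalpy stay harmonic. The barrier measured from the isolated molecules goes up by 14.3 kcal/mol once free energy (298 K, 1 atm, low modes after Grimme) replaces electronic energy. The step then has a 19.8 kcal/mol barrier, in free energy, above the separate molecules.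

Next, the zero. With two partners the count has two candidates: the molecules apart, and the pair they form on the reactant side of the step. The second candidate gives a 16.3 kcal/mol barrier, in electronic energy, above the complex of the two partners. The electronic barrier is 10.8 kcal/mol higher from the complex of both partners than from the separated molecules. On the free-energy side the same saddle point has an 18.2 kcal/mol barrier, in free energy, above the partners' complex. The potential mimics ωB97M-V in def2-TZVPD.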